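The question is how high the barrier of this step is and from where that height is counted: `CCOC(=O)[C:7]1=[CH:5][CH:1]=[CH:2][C@@:4]1(C)[C:6](=O)OC>>CCOC(=O)[C:7]1=[C:4](C)[C@H:2]([C:6](=O)OC)[CH:1]=[CH:5]1`.

C6-C2 forms and C6-C4 breaks. C6 is the carbonyl carbon of the methyl ester group, and C2 and C4 are neighbours in the ring. The ring stays five-membered from one side of the arrow to the other. In the reactant, C4 carries the methyl group as well as the ester group, and C2 carries a hydrogen. In the product, C2 carries that hydrogen and the ester group, and C4 holds the methyl group alone. The ring bonds shift too: C4-C7 rises to a double bond, C1-C5 rises to a double bond, C2-C1 drops to a single bond and C5-C7 drops to a single bond. The ethyl ester group stays on C7 throughout.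

As drawn, from left to right, this step is a [1,5]-sigmatropic shift of an acyl group around a cyclopentadiene ring.

Three things are open. How high is the saddle point? From which minimum is the height counted? How far does the number move with the level of theory and with a continuum medium?

To begin with the height, a convention is needed: unless something else is named, an energy here is an electronic energy at ωB97M-V/def2-TZVP on geometries from B3LYP-D3(BJ)/def2-SVP in the gas phase, and a barrier is counted from the reactant at its lowest located minimum. On that convention the step has a barrier in electronic energy above the reactant at its lowest located minimum at ωB97M-V/def2-TZVP//B3LYP-D3(BJ)/def2-SVP in the gas phase that comes to 31.2 kcal/mol.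

The second question concerns the zero of the count. The path itself starts from a minimum of its own at the reactant end, and this is a separate starting point. The saddle point carries a barrier in electronic energy above the minimum at the reactant end of the path at ωB97M-V/def2-TZVP//B3LYP-D3(BJ)/def2-SVP in the gas phase that comes to 29.9 kcal/mol.

Now for the level of theory, with the structures left untouched. With the saddle point and the minima on both sides kept as optimised at B3LYP-D3(BJ)/def2-SVP, the barrier in electronic energy above the reactant at its lowest located minimum in the gas phase comes to 29.5 kcal/mol at B3LYP-D3(BJ)/def2-SVP, 29.8 kcal/mol at M06-2X/6-311+G(d,p), 28.0 kcal/mol at PBE0-D3(BJ)/def2-SVP, 31.0 kcal/mol at ωB97X-D/6-311+G(d,p) and 31.2 kcal/mol at ωB97M-V/def2-TZVP.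

Each of these can also be set against the level that produced the geometries. To take the shifts one at a time, going from B3LYP-D3(BJ)/def2-SVP to M06-2X/6-311+G(d,p)//B3LYP-D3(BJ)/def2-SVP, in electronic energy in the gas phase, moves the barrier, counted from the reactant at its lowest located minimum, by 0.3 kcal/mol, which counts as about the same. Next, going from B3LYP-D3(BJ)/def2-SVP to PBE0-D3(BJ)/def2-SVP//B3LYP-D3(BJ)/def2-SVP, in electronic energy in the gas phase, lowers the barrier, counted from the reactant at its lowest located minimum, by 1.5 kcal/mol. In the third comparison, going from B3LYP-D3(BJ)/def2-SVP to ωB97X-D/6-311+G(d,p)//B3LYP-D3(BJ)/def2-SVP, in electronic energy in the gas phase, raises the barrier, counted from the reactant at its lowest located minimum, by 1.5 kcal/mol.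

What does a continuum medium do to the count? In the first pair of models, going from the gas phase to a conductor-like polarizable continuum model of acetonitrile at B3LYP-D3(BJ)/def2-SVP, in electronic energy, moves the barrier, counted from the reactant at its lowest located minimum, by 0.2 kcal/mol, which counts as about the same, and going from the gas phase to the SMD (solvation model based on density) continuum model of acetonitrile at B3LYP-D3(BJ)/def2-SVP, in electronic energy, moves the barrier, counted from the reactant at its lowest located minimum, by 0.5 kcal/mol, which counts as about the same. In the second pair, going from the gas phase to a conductor-like polarizable continuum model of toluene at B3LYP-D3(BJ)/def2-SVP, in electronic energy, moves the barrier, counted from the reactant at its lowest located minimum, by 0.1 kcal/mol, which counts as about the same, and going from the gas phase to the SMD (solvation model based on density) continuum model of toluene at B3LYP-D3(BJ)/def2-SVP, in electronic energy, moves the barrier, counted from the reactant at its lowest located minimum, by 0.3 kcal/mol, which counts as about the same.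

What remains is where the step leads. The step has a -0.6 kcal/mol reaction energy in electronic energy between the minima at the two ends of the path at ωB97M-V/def2-TZVP//B3LYP-D3(BJ)/def2-SVP in the gas phase. It also carries a -1.2 kcal/mol reaction energy in electronic energy between the minima at the two ends of the path at B3LYP-D3(BJ)/def2-SVP in the gas phase.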